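How far along its path does the saddle point lie when this ring gives up its sulfur dioxide, `CC(C)[C:5]1=[C:4](Cl)[CH2:8][S:2](=O)(=O)[CH2:6]1>>CC(C)[C:5]([C:4](Cl)=[CH2:8])=[CH2:6].O=[S:2]=O`?

Start with the bonds. C8-S2 breaks and C6-S2 breaks, and those are the two bonds lost outright. As drawn, from left to right, this step is a cheletropic loss of sulfur dioxide from a 3-sulfolene to a diene.

Now take the drawing one molecule at a time. The reactant `CC(C)[C:5]1=[C:4](Cl)[CH2:8][S:2](=O)(=O)[CH2:6]1` is a five-membered ring. Going round it, the sulfur S2 is bonded to the methylene carbons C8 and C6, C8 is bonded to C4, C6 is bonded to C5, and C4 and C5 are joined by the ring's one double bond. S2 also carries two oxygen atoms, each drawn with a double bond, and it keeps both of them through the step.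

On the product side stand two molecules. One is sulfur dioxide, `O=[S:2]=O`: S2 with those same two oxygens. The other is the diene `[CH2:8]=[C:4](Cl)[C:5](=[CH2:6])C(C)C`, an open chain of four carbons in the order C8, C4, C5, C6.

Three bonds of that chain change as drawn. C8-C4 rises to a double bond. C5-C6 rises to a double bond. C4-C5 drops to a single bond. Nothing new is joined, since every link of the chain already stands in the ring. Read from end to end, the chain runs single, double, single in the reactant and double, single, double in the diene.

Now the groups at the reacting atoms. C4 bears a chlorine atom and C5 bears an isopropyl group, and both stay in place from the reactant to the diene. Neither C4 nor C5 carries a hydrogen. C8 and C6 bear no substituent: each is a methylene group in the ring and a methylene end in the diene. The two breaking bonds therefore differ in what stands beside them. C8-S2 has the chlorine-bearing carbon next to C8, and C6-S2 has the isopropyl-bearing carbon next to C6. The isopropyl group itself, with its two methyl groups, is untouched by the step. One molecule goes in, and two come out.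

How far a bond has come means the share that it has made of its change in Wiberg bond order between the path's two ends; energies are electronic, at B3LYP-D3(BJ)/def2-SVP, in the gas phase, counted from the minimum at the reactant end of the path. 20.8 kcal/mol up to the saddle point, +3.0 kcal/mol from end to end of the path. The saddle point in numbers: C8-S2 2.23 Å (bond order 0.39) and C6-S2 2.41 Å (bond order 0.30). The 408 steps of its class, computed alike, have a median of 54% for how far the two breaking bonds have come at the saddle point, and eight of ten lie between 50% and 58%; here it is 56% on the mean: this step lies inside that span. Of these steps the half with a reaction energy of +1.1 kcal/mol or under has its saddle points at a median of 54%, the other half at 55%: within a point of each other: in this class the two halves do not part; this step is of the half with the higher reaction energies. Beside two other classes computed alike, from the most downhill on, each with its median reaction energy and the median of how far the bonds have come at its saddle points: an epoxidation of an alkene by a peracid (the Prilezhaev reaction), 120 steps: -52.6 kcal/mol, 28%; a 1,3-dipolar cycloaddition of an azimine to an alkene, 45 steps: -26.9 kcal/mol, 39%; this step's class, 408 steps: +1.1 kcal/mol, 54%. On a next step of this step's class allow for 4 points to either side of the class's median: eight of ten or more of its steps lie within that. Oxidised sulfur needs a larger basis than def2-SVP. On the same geometries the more reliable ωB97M-V/def2-TZVP gives this step a barrier of 36.0 kcal/mol and a reaction energy of +16.2 kcal/mol. At ωB97M-V/def2-TZVP the median reaction energy for this step's class would be about +14 kcal/mol in place of +1.1 kcal/mol.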